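`[RhH2+:1]<-1<-2(<-[OH]C)(<-[P:4](CC[P:6]2(C(C)C)C(C)C)(C(C)C)C(C)C)<-[CH:2](=[CH2:5]1)CN(C)[C@@H]1CCCC[C@H]1NC(c1ccc(c(Cl)c1)Cl)=O`

We begin with what both sides of the step keep: the long arm with its tertiary amine, its methyl group, its cyclohexane ring and its amide to a dichlorophenyl ring, and also P4, P6, the methanol oxygen and an unnamed hydride, all on Rh1. Here is the step on our board: `[RhH2+:1]<-1<-2(<-[OH]C)(<-[P:4](CC[P:6]2(C(C)C)C(C)C)(C(C)C)C(C)C)<-[CH:2](=[CH2:5]1)CN(C)[C@@H]1CCCC[C@H]1NC(c1ccc(c(Cl)c1)Cl)=O>>[RhH+:1]<-1([C@H:2]([CH3:5])CN([C@H]2[C@H](NC(=O)c3cc(Cl)c(Cl)cc3)CCCC2)C)(<-[P:4](C(C)C)(CC[P:6]1(C(C)C)C(C)C)C(C)C)<-[OH]C`.

The change drawn is an insertion of an alkene into one rhodium-hydrogen bond of a cationic dihydride.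

Reading the metal, at the start Rh1 bears bis(diisopropylphosphino)ethane and methanol.

Coordinates and energies were obtained with OrbMol v2, a neural network potential.

Beyond those, Rh1 carries H1 and the alkene side-on through C2 and C5, with C2 the carbon bearing the arm and C5 the terminal carbon. The system is a singly charged cation, taken without a counterion. At the start the alkene is already lined up with the bond from Rh1 to H1.

The forecaster, given the structures, the kind of step and a remark on the starting form and no number, took the metal for an electron-poor cationic rhodium centre with two hydrides, giving back little, and pictured a weakly held, already polarised alkene whose carbon-carbon bond had hardly stretched. With the alignment in place, no rotation had to be paid for, and the forecaster saw only a slide of H1 onto terminal C5 while C2 tightened onto the metal. The remaining hydride and the strongly donating chelate both seemed to activate the metal-hydrogen bond, and the weak, small methanol left room, all of which pointed to a low barrier. Against this, C2 was the substituted carbon, so a secondary alkyl had to form beside the bulky isopropyl groups, with the long arm adding some crowding and some cost over a simple terminal alkene. Weak contacts from the pendant amine and amide to the cation were judged likely to persist largely unchanged across the step. Hydride migration to a cationic late metal alkene tends to have a small barrier, and the forecaster committed to a figure in that range. The saddle was placed fairly early to middling on a step thought near thermoneutral to mildly downhill, with H1 still firmly on the metal and bridging toward C5.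

Now we put the calculation on the board. OrbMol v2 was fitted to ωB97M-V/def2-TZVPD, and a small network taught at that level on like steps corrected the electronic energies. The electronic energies contain no zero-point energy, and a hydrogen moves in this step.

Gas-phase electronic energy is meant, counted from the first minimum.

We read off a barrier that comes to 4.9 kcal/mol.

The barrier comes from one initial conformer.

For the barrier the forecast came to 7.5 kcal/mol, 2.6 kcal/mol too high. One arrangement of the ligands was computed. End minus start comes to -0.2 kcal/mol, and the two count as level.

Now we follow the atoms. C5-H1 forms, and Rh1-H1 and Rh1-C5 pass into an agostic contact. We look first at the hydride as it leaves the metal. Rh1-H1 is 1.57 Å in the starting form, 1.62 Å at the top of the barrier and 1.86 Å in the final form. The guess of 1.70 Å for Rh1-H1 at the transition state ended up 0.08 Å too long. We turn to the carbon that takes it. Rh1-C5 passes from 2.27 Å through 2.24 Å at the top of the barrier to 2.33 Å. In the final form C5-H1 measures 1.18 Å. At the top of the barrier the angle Rh1-H1-C5 comes to about 90°; it is 72° in the starting form and 97° in the final form. At the end H1 and C5 are held by Rh1 in an agostic contact that is not drawn. On the alkene carbons we write down two further readings. At the top of the barrier C2-C5 is 1.42 Å; it is 1.37 Å in the starting form and 1.49 Å in the final form. Rh1-C2 passes from 2.15 Å at the top of the barrier to 2.07 Å in the final form. Then we check the chelate. Rh1-P6 stands at 2.35 Å at the top of the barrier, against 2.41 Å in the starting form and 2.25 Å in the final form. At the top of the barrier Rh1-P4 reads 2.34 Å; it is 2.29 Å in the starting form and 2.38 Å in the final form. The saddle-point length of C5-H1 is left out, as the method fixes it less well.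

Only this step of the cycle was calculated.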